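The pentafluorophenyl member: `[CH:2]#[N+:7][S-:8].C[C:5](C)=[CH:1]c1c(F)c(F)c(F)c(F)c1F>>C[C:5]1(C)[CH:2]=[N:7][S:8][C@@H:1]1c1c(F)c(F)c(F)c(F)c1F`

The oxazol-2-yl member: `[CH:2]#[N+:7][S-:8].C[C:5](C)=[CH:1]c1ncco1>>C[C:5]1(C)[CH:2]=[N:7][S:8][C@@H:1]1c1ncco1`

Taken from left to right as drawn, each of the two reactions is a 1,3-dipolar cycloaddition of a nitrile sulfide to an alkene.

Same in both members: the left-hand side holds the nitrile sulfide, where C2 carries one hydrogen and a triple bond to N7, and S8 sits on N7. Its partner is an alkene with a double bond between C5 and C1. C5 carries two methyl groups; C1 carries one hydrogen and the group that varies. The right-hand side is one molecule with a five-membered ring. That ring runs from C5 to C2 to N7 to S8 to C1 and back to C5. Two bonds are new on the right: C2-C5 and S8-C1. C5-C1 drops to a single bond. C2-N7, triple on the left, is a double bond on the right. The formal plus on N7 and the formal minus on S8 are gone. Nothing breaks outright.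

The one change between the members is the group on C1. In the pentafluorophenyl member it is a six-membered carbon ring with fluorine on five of its carbons, and the remaining carbon is bonded to C1. In the oxazol-2-yl member it is a five-membered ring holding oxygen and nitrogen, bonded to C1 through the carbon between those two. On both sides this group sits directly on C1, an atom whose bonds change. On the left C1 is an alkene carbon; on the right it is a ring atom bonded to S8 and C5.

Lower means more negative or less positive, and a lower member is named only where the two differ by more than 1.0 kcal/mol; the structures of reactants and products were optimised once, at B3LYP-D3(BJ)/def2-SVP, and both levels use them; right-hand side less left-hand side, taken between the separate, relaxed molecules of the two sides: that is either member's reaction energy; only the level changes; the reaction energies stay electronic and in the gas phase.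

The pentafluorophenyl member's reaction energy at B3LYP-D3(BJ)/def2-SVP amounts to -42.0 kcal/mol, the oxazol-2-yl member's to -38.7 kcal/mol; the pentafluorophenyl member's reaction energy is the lower of the two, by 3.3 kcal/mol.

At ωB97M-V/def2-TZVP the reaction energy of the pentafluorophenyl member is -49.0 kcal/mol and that of the oxazol-2-yl member -48.2 kcal/mol; the two differ by 0.8 kcal/mol: too close to call.

The oxazol-2-yl member's reaction energy less the pentafluorophenyl member's equals the energy of an exchange on paper, in which the oxazol-2-yl member's reaction runs forwards and the pentafluorophenyl member's backwards.

The pentafluorophenyl member's reaction energy shifts by -7.0 kcal/mol between B3LYP-D3(BJ)/def2-SVP and ωB97M-V/def2-TZVP; the oxazol-2-yl member's shifts by -9.5 kcal/mol: the difference goes from +3.3 kcal/mol to +0.8 kcal/mol, a change of 2.5 kcal/mol.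

For this class the count runs over 1,143 pairs, which draw on 638 reactions: a pair's difference changes by a median of 0.5 kcal/mol, against 7.4 kcal/mol for a reaction energy alone, both as sizes; in eight pairs out of ten the change is 1.1 kcal/mol or less; of 887 pairs with a lower member at B3LYP-D3(BJ)/def2-SVP, that member is still the lower at ωB97M-V/def2-TZVP in 804, the other one in none, and the call is too close in 83; the pairs counted for the class include this pair.

For one more pair from the class, the difference at B3LYP-D3(BJ)/def2-SVP is kept as the estimate at ωB97M-V/def2-TZVP, with 1.1 kcal/mol either way covering eight cases out of ten; the lower member stays the lower in 804 of 887 pairs that can be ranked; single reaction energies are shifted at least twice as much, 7.4 kcal/mol against 0.5 kcal/mol in the median; whether either level is right in itself, these counts do not say.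

This pair's own difference changes by 2.5 kcal/mol between the two settings, outside the rule's 1.1 kcal/mol; the ranking that can be given at B3LYP-D3(BJ)/def2-SVP, with the pentafluorophenyl member lower, is too close to call at ωB97M-V/def2-TZVP.

How often such an estimate holds was counted on some computed cases of the class; for further cases it may hold less often.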